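The forecaster thought that the nitrogen-oxygen link in the five-membered ring was weak and that the ring should give way in a single passage to two very stable small molecules.

The drawing is easy to read. The reactant `CO[CH:1](OC)[c:3]1[n:6][o:2][c:4](=O)[o:7]1` has C3 in the ring between N6 and O7, and going on from N6 the ring runs through O2 and the carbonyl carbon C4 and back to O7. Outside the ring, C3 carries C1, which bears a hydrogen and two methoxy groups. C1-N6 forms, while C1-C3, N6-O2 and C4-O7 break. C3-O7 rises to a double bond, and so does O2-C4. What comes out is the isocyanate `COC(N=C=O)OC` and carbon dioxide, `O=C=O`.

The forecaster reasoned that the large driving force should keep the transition state from lying especially late. The two methoxy groups on C1 should steady positive character as C1 bridges C3 and N6, and that should lower the barrier. The forecaster reasoned that rings of this kind come apart on moderate heating, and that the barrier should sit at the lower end of what such heating allows. The forecaster expected C1-C3 to stretch to a distance typical of a group bridging two atoms. It also expected C4-O7 to be extended appreciably with C4 still partly attached, since carbon dioxide should leave once the ring had opened at nitrogen. The forecaster concluded that the transition state should be central, with bonds partly broken and C1-N6 partly formed.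

The migrating carbon is the place to begin: the calculation has C1-C3 at 1.52 Å at the reactant end of the path and C1-C3 at 1.69 Å at the transition state. The forecast of 1.85 Å for C1-C3 was 0.16 Å too long. On the far side of the ring, the optimised structures have C4-O7 at 1.39 Å at the reactant end of the path and C4-O7 at 1.97 Å at the transition state. The forecast of 1.80 Å for C4-O7 was 0.17 Å too short. The nitrogen end comes next, with N6-O2 at 1.41 Å at the reactant end of the path and N6-O2 at 1.95 Å at the transition state. The new bond to nitrogen stands with C1-N6 at 2.37 Å and C1-N6 at 1.46 Å at the product end of the path.

How far has each bond come? By bond order is meant the Wiberg bond order in the IAO basis, by charge the IAO charge, at B3LYP-D3(BJ)/def2-SVP. C1-N6 has made 6% of its change in bond order at the transition state, and C1-C3 has made 28% of its change in bond order. At the ring bonds, N6-O2 has made 64% of its change in bond order, and C4-O7 has made 70% of its change in bond order. On average the four forming and breaking bonds stand at 42% of their change in bond order. The blind forecast that the transition state would be central holds: this is a central transition state. Along the path the bonds change in one stage, and along the path C4-O7 and N6-O2 change together. For the two bonds that end as double bonds, the calculation has C3-O7 with a bond order of 1.43 at the transition state and O2-C4 with a bond order of 1.62.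

What remains is the cost of getting there. Energies are given in enthalpy at ωB97M-V/def2-TZVP//B3LYP-D3(BJ)/def2-SVP in the gas phase, unless something else is named, and a barrier is counted from the minimum at the reactant end of the path. For the whole step, the calculation gives a reaction energy in enthalpy between the minima at the two ends of the path at ωB97M-V/def2-TZVP//B3LYP-D3(BJ)/def2-SVP in the gas phase that comes to -50.2 kcal/mol. In the calculation, the barrier in enthalpy above the minimum at the reactant end of the path in the gas phase, always with the saddle point and the minima on both sides as optimised at B3LYP-D3(BJ)/def2-SVP, comes to 30.6 kcal/mol at B3LYP-D3(BJ)/def2-SVP, 38.3 kcal/mol at PBE0-D3(BJ)/def2-SVP, 35.3 kcal/mol at ωB97X-D/6-311+G(d,p), 39.7 kcal/mol at ωB97X-D/def2-SVP and 38.0 kcal/mol at ωB97M-V/def2-TZVP. The blind forecast of 33.0 kcal/mol for the barrier in enthalpy above the minimum at the reactant end of the path at ωB97M-V/def2-TZVP//B3LYP-D3(BJ)/def2-SVP in the gas phase was 5.0 kcal/mol too low.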